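Which bonds have to be made and broken in `[NH:8]=[CH2:6].O=[C:4](O)[NH2:9]>>O=[C:4](O)[NH:8][CH2:6][NH2:9]`, where C6-N9 and N8-C4 are new and C4-N9 is lost, and what do the reacting atoms carry? What changes in this step is this: two carbon-nitrogen bonds form, a carbon-nitrogen bond breaks and a carbon-nitrogen double bond becomes a single bond; the class of this step holds steps that start from two molecules, taken from a public data set and computed anew, that share one pattern of such changes with it. For the class it counts which bonds change and which of them share an atom, nothing else in the molecules; no member has more than 10 non-hydrogen atoms.

One molecule is methanimine, `[NH:8]=[CH2:6]`: its methylene end C6 carries two hydrogens and is double-bonded to N8, which carries one hydrogen. The other molecule is carbamic acid, `O=[C:4](O)[NH2:9]`: its carbon C4 carries a doubly bonded oxygen, a hydroxyl group and the amino nitrogen N9, and N9 carries two hydrogens. C6-N9 forms at the methylene carbon of the imine, N8-C4 forms at the acid carbon, C4-N9 breaks, and C6-N8 drops to a single bond. At the saddle point the reacting atoms C4, N9, C6 and N8 form a ring of four atoms. The product `O=[C:4](O)[NH:8][CH2:6][NH2:9]` has N8 as the link between C4 and C6: C4 now bears N8 in place of N9, N8 bears C4, C6 and one hydrogen, and C6 bears N8, N9 and two hydrogens, with N9 an amino group.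

The two barriers told here count from the separated molecules; in this class two molecules meet at the saddle point; all at B3LYP-D3(BJ)/def2-SVP in the gas phase, the geometries and harmonic frequencies too. No vibration is ever at rest; what all of them keep at absolute zero is the zero-point energy, and its change enters the barrier. A correction of +1.9 kcal/mol leads from this step's barrier of 46.2 kcal/mol in electronic energy to 48.1 kcal/mol with zero-point energy. Among 102 steps of this class the correction runs from +0.1 kcal/mol to +1.9 kcal/mol in four cases of five, with +1.2 kcal/mol as its median; the step told here lies at the upper end of that range. With only the electronic barrier of a further step in hand: add 1.2 kcal/mol, keep 1.1 kcal/mol as margin; at least four of five counted steps lay inside. Tried on this step: 46.2 kcal/mol and 1.2 kcal/mol add up to 47.4 kcal/mol; the calculation gives 48.1 kcal/mol: 0.7 kcal/mol off, inside the margin.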